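`CC(C)(C)O[C:2]1=[C:10](C)[O:1][C:9](=[O:3])[C:6]1=[O:4]`

Start with the bonds that have to break, O1-C9 and C9-C6, and with the drawing that holds them: `CC(C)(C)O[C:2]1=[C:10](C)[O:1][C:9](=[O:3])[C:6]1=[O:4]>>CC(C)(C)O[C:2]([C:10](C)=[O:1])=[C:6]=[O:4].[C-:9]#[O+:3]`. As drawn, from left to right, this step is a loss of carbon monoxide from a furan-2,3-dione to an alpha-oxoketene. What is the reactant? It is a five-membered ring closed through O1, C9, C6, C2 and C10. C9 sits between ring oxygen O1 and C6 and carries O3 as a carbonyl oxygen, while C6 carries O4 as a ketone oxygen. C2 and C10 share the ring's carbon-carbon double bond; C2 bears a tert-butoxy group and C10 a methyl group. What happens at these atoms? O1-C9 breaks and C9-C6 breaks. C9 leaves with O3 as carbon monoxide, drawn with a triple bond, a formal minus charge on C9 and a formal plus charge on O3. And the other product? It is an open chain. O1-C10 rises to a double bond, which makes C10 and its methyl group an acetyl group on C2. C2-C10 drops to a single bond. C6-C2 rises to a double bond, and C6 stands between C2 and O4 as the middle carbon of the ketene. Nothing was optimised in a solvent model: the gas-phase geometries are kept, and the energy in such a model is computed on them as they are; all barriers rest on electronic energies from B3LYP-D3(BJ)/def2-SVP; every barrier is taken from the reactant at its lowest located minimum. This step's barrier is 36.3 kcal/mol in a conductor-like polarizable continuum model of acetonitrile and 37.7 kcal/mol in the SMD (solvation model based on density) continuum model of acetonitrile; the shift with the change of model is +1.4 kcal/mol. Across the 368 steps counted in this class, the median shift of the barrier is +1.2 kcal/mol; eight of ten lie between +0.9 kcal/mol and +1.5 kcal/mol; this step belongs to those counted and lies within that span. If a further step of this class is in question, add 1.2 kcal/mol to the value in the conductor-like model of acetonitrile, and the result estimates that step's barrier in the SMD model of acetonitrile; that estimate has a margin of 0.3 kcal/mol, the farthest that the span runs from its median; the margin is on the shift alone, not on how true either model is. This step's barrier by the rule is 36.3 kcal/mol plus 1.2 kcal/mol, which is 37.5 kcal/mol; computed in the SMD model of acetonitrile, the barrier is 37.7 kcal/mol; the two lie 0.2 kcal/mol apart, inside the margin; with nothing added the gap would be 1.4 kcal/mol.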